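Read as drawn, `Cc1ccc(C[CH2:4][C:1](=O)[CH:2]=[N+:8]=[N-:9])cc1` carries its reacting atoms at the end of a side chain. The carbonyl carbon C1 is flanked on one side by the methylene carbon C4 and on the other by C2, which bears one hydrogen and the diazo group. Within that group C2 is doubly bonded to N8, and N8 is doubly bonded to N9; the drawing places a formal positive charge on N8 and a formal negative charge on N9. The carbonyl oxygen stands on C1. Besides its two hydrogens, C4 carries a second methylene group, and that methylene joins the chain to a benzene ring whose para position holds a methyl group.

The labelled reaction is `Cc1ccc(C[CH2:4][C:1](=O)[CH:2]=[N+:8]=[N-:9])cc1>>Cc1ccc(C[CH2:4][CH:2]=[C:1]=O)cc1.[N:8]#[N:9]`. In this step C4 shifts from C1 to C2: the C4-C2 bond forms, while the C4-C1 and C2-N8 bonds break in the same step. C1-C2 rises to a double bond, and N8-N9 rises to a triple bond.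

Two molecules result. The organic product `Cc1ccc(C[CH2:4][CH:2]=[C:1]=O)cc1` is a ketene, and `[N:8]#[N:9]` is dinitrogen, made up of N8 and N9. The carbon skeleton of the ketene holds neither N8 nor N9. In the ketene, C1 has the oxygen and C2 as its two neighbours. C2 retains its hydrogen and now carries C4. C4 retains both its hydrogens and its link to the second methylene group, and the benzene ring with its para methyl group stays on that methylene, unchanged as drawn. Counted along the chain from the ring, the atoms in the reactant run methylene, C4, C1, C2; in the ketene they run methylene, C4, C2, C1.

This reaction's class has a card, which rests on 56 reactions of our own computing; each is, as drawn, a Wolff rearrangement, and has a path that joins its two ends; all of them start from a diazoketone in which a primary carbon shifts (Wolff). The level is ωB97M-V/def2-TZVP//B3LYP-D3(BJ)/def2-SVP in the gas phase, the energies are electronic, and a barrier counts from the minimum at the reactant end of the path. From 33.0 kcal/mol to 36.1 kcal/mol run the middle eight tenths of the card's barriers; the median of all is 34.0 kcal/mol. How far such an estimate carries, the members show: left out in turn and given the median of the others, they are missed by 1.0 kcal/mol on the mean; for 88% of them the estimate lies within two kcal/mol. For this reaction the estimate, the median of the other members, is 34.0 kcal/mol. Its calculated barrier is 32.6 kcal/mol. That lies under the lower end of the span of the card's middle eight tenths. The estimate came out 1.4 kcal/mol too high, a miss about as large as the card's mean error of 1.0 kcal/mol. At the saddle point, C4-C2: between 2.20 Å and 2.24 Å in eight of ten of the card's reactions, 2.22 Å by the card's estimate, 2.23 Å in the calculation; C4-C1: between 1.59 Å and 1.64 Å in eight of ten of the card's reactions, 1.60 Å by the card's estimate, 1.59 Å in the calculation; C2-N8: between 2.11 Å and 2.23 Å in eight of ten of the card's reactions, 2.19 Å by the card's estimate, 2.19 Å in the calculation. As judged by how far its bonds have changed, the saddle point is early.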